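The reaction as drawn is `C[N:4]=[C:2]=O.O[CH:5]=[CH2:6]>>C[N:4]1[C:2](=O)[CH:5](O)[CH2:6]1`. Which groups sit on the reacting atoms? In methyl isocyanate, N4 carries a methyl group and C2 carries a doubly bonded oxygen, with a double bond between N4 and C2. In vinyl alcohol, C5 carries a hydroxyl group and one hydrogen, and C6 is a methylene end, doubly bonded to C5.

A carbon-carbon bond forms, a carbon-nitrogen bond forms, a carbon-carbon double bond becomes a single bond and a carbon-nitrogen double bond becomes a single bond: this step and the other members of its class, steps that start from two molecules, taken from a public data set and computed anew, share this pattern of bonds. For the class it counts which bonds change and which of them share an atom, nothing else in the molecules; no member has more than 10 non-hydrogen atoms.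

Which atoms join? C2-C5 forms, between the central carbon of the isocyanate and the carbon that bears the hydroxyl group. N4-C6 forms, between the methylated nitrogen and the methylene end.

What becomes of the two double bonds among these atoms? C5-C6 drops to a single bond. N4-C2 drops to a single bond.

What shape do the reacting atoms take at the saddle point? There they form a ring of four atoms.

What is new in the product? Its two new bonds close a four-membered lactam ring through N4, C2, C5 and C6. In that ring N4 bears the methyl group, C2 the carbonyl oxygen, C5 the hydroxyl group and one hydrogen, and C6 two hydrogens.

The two barriers are taken from the separated molecules; one level serves throughout, B3LYP-D3(BJ)/def2-SVP, for geometries and harmonic frequencies too; free energies are for ideal gases at 1 atm each, 298.15 K; in this class two molecules meet at the saddle point. Zero-point energy, thermal enthalpy and entropy all change on the way up; the first two changes, and minus the temperature times the third, make the electronic barrier a free energy of activation. This step's barrier is 41.8 kcal/mol in electronic energy and 55.6 kcal/mol in free energy: a correction of +13.8 kcal/mol. +14.1 kcal/mol is the entropy term by itself: where two molecules moved and turned freely, one unit does so at the saddle point, and the rest has become vibration. 82 steps counted for the class: a median correction of +13.4 kcal/mol, four in five between +12.1 kcal/mol and +14.4 kcal/mol; this step's correction lies inside that range. Adding 13.4 kcal/mol to the electronic barrier of each of these steps gave the one in free energy to within 1.3 kcal/mol in at least four cases in five: the margin to keep. For this step the sum is 55.2 kcal/mol, the computed barrier 55.6 kcal/mol: a gap of 0.4 kcal/mol, inside the margin.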